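Exam question: which bonds are made and broken in the step `C/[N:2]=[C:4](\C)[O:1][C:6](=O)c1ccc(C#N)cc1>>C[N:2]([C:4](C)=[O:1])[C:6](=O)c1ccc(C#N)cc1`, and what is its barrier?

The step drawn here, read from left to right, is a Mumm rearrangement.

The bond to be made is N2-C6, and the bond to be broken is O1-C6. The reactant is a single neutral molecule with no formal charges, and the product is an isomer of it. In the reactant, N2 carries a methyl group and is joined to C4 by a double bond. C4 bears a second methyl group and a single bond to O1. O1 is the bridging oxygen between C4 and C6. C6 is a carbonyl carbon: it holds its own unlabelled oxygen by a double bond and is attached to a benzene ring. That ring has a cyano group para to the attachment point of C6. The reacting atoms N2, C4, O1 and C6 form an open chain as drawn.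

In the product, N2-C6 is the new bond, C4-N2 drops to a single bond and C4-O1 rises to a double bond. N2 now bears three single bonds, to its methyl group, to C4 and to C6, and so stands between two carbonyl groups as the nitrogen of an imide. O1 is now bonded to C4 alone.

The two barriers told here count from the reactant at its lowest located minimum; in this class one molecule passes through the saddle point; all at B3LYP-D3(BJ)/def2-SVP in the gas phase, the geometries and harmonic frequencies too. No vibration is ever at rest; what all of them keep at absolute zero is the zero-point energy, and its change enters the barrier. The correction of -1.1 kcal/mol carries this step's electronic barrier, 20.5 kcal/mol, to the barrier with zero-point energy, 19.4 kcal/mol. 155 steps of the class are counted: their median correction is -0.8 kcal/mol, and four of five run from -1.1 kcal/mol to -0.6 kcal/mol; this step's correction lies at the lower end of that range. Take 0.8 kcal/mol off a further step's electronic barrier to estimate its barrier with zero-point energy; of the class's counted steps at least four in five lay within the margin, 0.3 kcal/mol. Applied here the rule yields 19.7 kcal/mol, the calculation 19.4 kcal/mol; that leaves 0.3 kcal/mol, which is inside the margin.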